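Let us take this case from the side of somebody who has no numbers. What could the forecaster see? It had the structures, the bonds that change, the method and the medium. It saw no energy, no length and no bond order. You are in the same position for a moment, so look at the reaction as drawn: `CO[CH2:9][CH2:3][NH:5]C=O>>O=C[NH+:5]=[CH-:3].CO[CH3:9]`.

Read the bonds off the drawing. In `CO[CH2:9][CH2:3][NH:5]C=O` the carbon C3 carries H3 and is joined to the methylene carbon C9 and to the nitrogen N5. C3-H3 breaks. C9-C3 breaks. C9-H3 forms. What do you get out? You get `CO[CH3:9]`, in which C9 holds the hydrogen, and `[CH-:3]=[NH+:5]C=O`, in which C3 is drawn with a negative formal charge next to a positive N5. How many atoms take part in the ring of the transition state? Three: C3, H3 and C9.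

Now the reasoning from the structures alone. The forecaster reasoned that a hydrogen bridging two carbons that move apart would have poor overlap. It reasoned that the carbon fragment left behind would be very high in energy. The methoxy group was thought to give hardly any help, since the forecaster pictured the charge developing at the other carbon. The nitrogen should stabilise that fragment somewhat, the forecaster thought, but it expected the products to stay high above the reactant. From this it expected a very high barrier. The forecaster argued that a transition state leading to such products should look like them, so it guessed a late one. It expected the old bond to hydrogen to be clearly stretched and the new one to be already short.

What does the calculation give for the geometry? The starting point has C3-H3 measuring 1.10 Å at the reactant end of the path and C9-C3 measuring 1.53 Å. The saddle point shows C9-H3 at 1.27 Å and C3-H3 at 1.30 Å and C9-C3 at 2.05 Å at the transition state. It carries a single imaginary frequency of 844i cm-1, and of the stretching of the three forming and breaking bonds in the imaginary mode, C9-H3 makes up 54%.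

How far have the bonds changed there? A word on the measures: the bond orders are of Wiberg's kind, in the IAO basis and the charges are IAO charges, at B3LYP-D3(BJ)/def2-SVP. The calculation finds a C9-H3 bond order of 0.46 at the transition state and a C3-H3 bond order of 0.43, with a C9-C3 bond order of 0.37. In terms of progress, the three forming and breaking bonds have made 55% of their change in bond order on average. You can also ask how the path is built: along the path the bonds change in one stage. And where does the charge go? On the carbon that keeps the nitrogen the calculation gives a charge of -0.15 e on C3 at the reactant end of the path and then a charge of -0.41 e on C3 at the transition state.

Now you need an energy, and with it a convention: the level is ωB97M-V/def2-TZVP//B3LYP-D3(BJ)/def2-SVP in the gas phase and the energies are given in electronic energy, unless something else is named; a barrier is counted from the minimum at the reactant end of the path. How high is the climb? The calculation gives a barrier of 97.0 kcal/mol in electronic energy above the minimum at the reactant end of the path at ωB97M-V/def2-TZVP//B3LYP-D3(BJ)/def2-SVP in the gas phase. For the whole step it gives a reaction energy of 67.7 kcal/mol in electronic energy between the minima at the two ends of the path at ωB97M-V/def2-TZVP//B3LYP-D3(BJ)/def2-SVP in the gas phase.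

That leaves the guesses, one at a time. On the height of the climb, the blind forecast of 90.0 kcal/mol for the barrier in electronic energy above the minimum at the reactant end of the path at ωB97M-V/def2-TZVP//B3LYP-D3(BJ)/def2-SVP in the gas phase came out 7.0 kcal/mol too low. On the look of the saddle point, the blind forecast that the transition state would be late does not hold: the transition state is central. On the new bond to hydrogen, the blind forecast of 1.30 Å for C9-H3 at the transition state came out 0.03 Å too long, which counts as a hit. On the old bond to hydrogen, the forecast of 1.45 Å for C3-H3 came out 0.15 Å too long, which counts as a hit.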